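Begin with what stays the same on both sides of the step: every bond survives, and the first drawing and the last are alike. Look at `c1(cc[cH:4][c:8]([c:6]1OC)-[c:5]1[n:7]n(-c2ccccc2)c[c:1]1-[c:2]1c(Cc2ccccc2)n2c(n1)cccc2)OC`, case A, and at `c1(ncc[c:10](-[c:13]2cc([n:15][n:11]2-[c:12]2[c:16](OC)ccc[cH:9]2)C2CC(C)(C)OC(C)(C2)C)c1)Cl`, case B. In each the step is a biaryl-type turn through the plane. In case A a carbon of a pyrazole ring is joined to a carbon of a benzene ring, while in case B the pyrazole ring reaches its benzene ring through one of its nitrogens. That is the difference at the axis itself, and you will want to keep it in view. The origin of structures and energies is the neural network potential OrbMol v2.

Now read the first drawing atom by atom. What flanks the axis? Of the four atoms beside the axis of case A, C6 bears a methoxy group, C4 bears a hydrogen, C1 bears an aryl ring and N7 is bare. Which atoms meet as the rings pass? At the top C1 of case A faces C4 and N7 faces C6. How far does the turn carry? At the outset the twist about C5-C8 of case A is about 45°, at the top 8°, at the finish about 70°. From the labels, C2 is the ring atom carried on C1, and H4 is the hydrogen on C4. Where C1 of case A passes C4, C2···H4 closes to 2.31 Å at the top. Now for the cost. The zero is the first minimum, with gas-phase electronic energy. On that scale you meet a climb of 5.6 kcal/mol to the saddle point for case A. One starting conformer of each molecule was followed. And where does the step end? Counted from the start, the final form of case A is 3.7 kcal/mol higher.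

Move on to the second drawing. What sits around this axis? Around N11-C12 of case B, C16 bears a methoxy group, C9 bears a hydrogen, C13 bears an aryl ring and N15 is bare. Set this list beside the earlier one and you find the same kinds of neighbour. Which atoms pair up on the way through? In the flat form of case B C13 lines up with C9, and N15 with C16. The pairing is the one case A took. How far does this turn carry? The twist of one ring against the other of case B is about 75° at the outset, 1° at the top and about 70° at the finish. Does anything else move? C13-C10 of case B turns as well on the way. Here C10 belongs to a pyridine ring bearing chlorine, and H9 is the hydrogen on C9. At the top, where C13 of case B meets C9, C10···H9 is down to 2.21 Å. What does this passage cost? You meet a 12.6 kcal/mol barrier for case B. And the finish? The end of case B lies at 0.2 kcal/mol against the start, which counts as level.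

Now put the two climbs side by side. The barrier of case B is 7.0 kcal/mol higher than that of case A. Read that figure with the drawings in front of you. The molecules differ in more than the groups beside the axis. Case A carries a second methoxy group beside the first, a phenyl group on a pyrazole nitrogen, and a fused ring system with a benzyl group on C1. Case B carries a saturated oxygen ring with methyl groups on its pyrazole. One way over the top was found for each molecule, and more may exist. Last, where do these energies get their footing? The potential was fitted to ωB97M-V with def2-TZVPD.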